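What happens to this cyanate when it rearranges, and how high is the climb?

Good question; let us read the drawing first: `C[Si](C)(C)C/[CH:6]=[CH:1]\[CH2:5][O:9][C:3]#[N:7]>>C[Si](C)(C)C[C@H:6]([CH:1]=[CH2:5])[N:7]=[C:3]=[O:9]`. On the left, C6 carries a trimethylsilylmethyl group, with the silicon one atom away from C6. C6 is doubly bonded to C1, and C1 is joined to the methylene carbon C5. C5 carries O9, O9 is bonded to C3, and C3 is triply bonded to N7. On the right, C6 bears N7 as well as the trimethylsilylmethyl group. The drawing demands two changes: N7-C6 forms and O9-C5 breaks. Along with them, C1-C6 drops to a single bond and C3-N7 drops to a double bond, while C5-C1 and C3-O9 each rise to a double bond. As drawn, from left to right, this step is a [3,3]-sigmatropic rearrangement of an allylic cyanate or thiocyanate to an isocyanate or isothiocyanate.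

What would someone expect from these structures alone? The forecaster reasoned that the cumulated isocyanate would be a far more stable arrangement than the linear cyanate. It expected an early transition state on the reactant side of the path. It reasoned that the carbon-silicon bond near C6 would feed into any cationic character at C6. That should favour a transition state with the allyl part somewhat cationic and the cyanate part somewhat anionic. The carbon-oxygen bond at C5 should then stretch before N7-C6 forms. The silyl group should also lower the barrier of a rearrangement that was expected to be easy anyway. The forecaster expected one stage through a single transition state.

Now the calculation. Here the level is B3LYP-D3(BJ)/def2-SVP in the gas phase, energies are told in electronic energy and a barrier is measured from the minimum at the reactant end of the path, save where something else is named. Charges are IAO charges and bond orders are Wiberg bond orders in the IAO basis. The six reacting atoms C5, C1, C6, N7, C3 and O9 form a ring at the transition state.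

Follow the path from the reactant end, and watch N7-C6 and O9-C5. The point at 1% of the stretch of the path in which the bonds change has an electronic energy at B3LYP-D3(BJ)/def2-SVP in the gas phase of 6.6 kcal/mol above the minimum at the reactant end of the path, with 2.85 Å for N7-C6 (bond order 0.02), 1.58 Å for O9-C5 (0.75).

Where does the transition state lie? The transition state is reached at 30% of the stretch of the path in which the bonds change. The calculation gives a barrier that comes to 17.3 kcal/mol in electronic energy above the minimum at the reactant end of the path at ωB97M-V/def2-TZVP//B3LYP-D3(BJ)/def2-SVP in the gas phase. Beside it stands a barrier that comes to 13.2 kcal/mol in electronic energy above the minimum at the reactant end of the path at B3LYP-D3(BJ)/def2-SVP in the gas phase. The blind forecast of 18.0 kcal/mol for the barrier in electronic energy above the minimum at the reactant end of the path at B3LYP-D3(BJ)/def2-SVP in the gas phase was 4.8 kcal/mol too high. As for the position of the transition state, the blind forecast that the transition state would be early holds: early or late is judged here by the bond orders: on average the two forming and breaking bonds have come 37% of their way at the transition state (early under 40%, late over 60%), which makes it early; the place on the way, in per cent of the stretch, is a second measure.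

Do O9-C5 and N7-C6 change together or one after the other? The blind forecast that O9-C5 would change before N7-C6 along the path holds: along the path N7-C6 lags behind O9-C5. On the stretch itself, O9-C5 is half changed at 24% of the stretch of the path in which the bonds change, and N7-C6 is half changed at 67% of that stretch. The blind forecast that the path would run in one stage holds: along the path the bonds change in one stage.

Then look once more at N7-C6 and O9-C5. The point at 73% of the stretch of the path in which the bonds change has an electronic energy at B3LYP-D3(BJ)/def2-SVP in the gas phase of 0.9 kcal/mol above the minimum at the reactant end of the path, with 1.92 Å for N7-C6 (bond order 0.56), 2.57 Å for O9-C5 (0.05). At 73% of that stretch the path is not yet at its end: the energy there lies 26.7 kcal/mol above the minimum at the product end of the path. The step has a reaction energy of -25.8 kcal/mol in electronic energy between the minima at the two ends of the path at B3LYP-D3(BJ)/def2-SVP in the gas phase.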